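Notes to self on this step. Reactant end of the path: two separate molecules as drawn. The reaction is `N#CC[C:3]#[N+:2][S-:1].FC(F)(F)Oc1cccc([CH:4]=[O:7])c1>>N#CC[C:3]1=[N:2][S:1][O:7][C@@H:4]1c1cccc(OC(F)(F)F)c1`.

The left partner is a short chain. A cyano group sits on a methylene carbon, the methylene is bonded to C3, C3 is triple-bonded to N2, and N2 carries S1 at the end of the chain. Formal charges as drawn: plus on N2, minus on S1. The other partner is an aromatic aldehyde. C4 is the carbonyl carbon, O7 is its oxygen, and a trifluoromethoxy group stands meta to the carbonyl on the benzene ring.

On the right there is one molecule, with no formal charges. It holds a five-membered ring. Going round that ring: C3, N2, S1, O7, C4, and back to C3. The methylene with its cyano group stays on C3, and the benzene ring stays on C4.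

Two bonds form: C3-C4 and S1-O7. C4-O7 drops to a single bond. C3-N2 is drawn triple on the left and double on the right.

The step drawn here, read from left to right, is a 1,3-dipolar cycloaddition of a nitrile sulfide to a carbonyl group. This way round is computed here as a rival to the other one; whether partners of these two kinds take it in an experiment is not said here.

Energies are given in electronic energy at B3LYP-D3(BJ)/def2-SVP in the gas phase, unless something else is named, and a barrier is counted from the complex of the two partners. By bond order is meant the Wiberg bond order in the IAO basis.

The atoms to watch on the climb are C3 with C4 and S1 with O7. 4% into the stretch of the path in which the bonds change, the electronic energy at B3LYP-D3(BJ)/def2-SVP in the gas phase stands at 7.3 kcal/mol above the complex of the two partners; C3-C4 is 2.60 Å long (bond order 0.05), S1-O7 is 2.77 Å long (0.05).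

Where does the transition state lie? The transition state comes at 52% of the stretch of the path in which the bonds change.

How high does it stand? The calculation gives an 18.8 kcal/mol barrier in electronic energy above the complex of the two partners at B3LYP-D3(BJ)/def2-SVP in the gas phase, and beside it a 19.8 kcal/mol barrier in electronic energy above the complex of the two partners at ωB97M-V/def2-TZVP//B3LYP-D3(BJ)/def2-SVP in the gas phase.

How far have the two forming bonds come there in bond order? The two forming bonds have made 42% of their change in bond order at the transition state, on average: by that measure (under 40% early, over 60% late) it is central; where it lies on the way, in per cent of the stretch, is another measure. The path has a single stage.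

Down the other side, the atoms to look at are again C3 with C4 and S1 with O7. 96% into the stretch of the path in which the bonds change, the electronic energy at B3LYP-D3(BJ)/def2-SVP in the gas phase stands at 0.6 kcal/mol below the complex of the two partners; C3-C4 is 1.56 Å long (bond order 0.93), S1-O7 is 1.94 Å long (0.75). The point at 96% of that stretch is not the path's end: its energy stands 7.5 kcal/mol above the minimum at the product end of the path. The computed step has a -8.1 kcal/mol reaction energy in electronic energy between the minima at the two ends of the path at B3LYP-D3(BJ)/def2-SVP in the gas phase. B3LYP-D3(BJ)/def2-SVP puts this step's reaction energy too high: on the same geometries ωB97M-V/def2-TZVP gives -22.6 kcal/mol.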